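`C/[C:7]([N:1]=[N+:2]=[N-:3])=[N:9]\c1ccc(-c2ncco2)cc1`

A: On C7 sit a methyl group and the azide chain, joined through N1, while N9 carries a phenyl ring with a five-membered ring of oxygen and nitrogen at its para position: `C/[C:7]([N:1]=[N+:2]=[N-:3])=[N:9]\c1ccc(-c2ncco2)cc1>>C[c:7]1[n:1][n:2][n:3][n:9]1-c1ccc(-c2ncco2)cc1`.

B: Which atoms can meet?

A: The chain runs from C7 through N1 and N2 to N3, where the drawing places the formal negative charge; N2 bears the formal positive one. N9 is joined to C7, so N3 and N9 are the two ends of a chain of five atoms.

B: How many bonds form?

A: One. N9-N3 forms, and a five-membered ring of C7, N1, N2, N3 and N9 closes. The methyl group stays on C7, and the phenyl ring stays on N9.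

A: The step drawn here, read from left to right, is an azide-tetrazole ring closure.

B: Then the questions are these. How high is the barrier, how far does the number differ from level to level, and what becomes of the reaction energy?

A: The saddle point and the minima on both sides were optimised at B3LYP-D3(BJ)/def2-SVP in the gas phase, and every other level is a single point on those geometries. The level is B3LYP-D3(BJ)/def2-SVP in the gas phase and the energies are given in electronic energy, unless something else is named; a barrier is counted from the minimum at the reactant end of the path. The starting figure is a barrier in electronic energy above the minimum at the reactant end of the path at B3LYP-D3(BJ)/def2-SVP in the gas phase that comes to 14.3 kcal/mol.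

B: Take the single points level by level, with the two that share a name side by side.

A: The first single point returns a barrier in electronic energy above the minimum at the reactant end of the path at ωB97X-D/def2-SVP//B3LYP-D3(BJ)/def2-SVP in the gas phase that comes to 15.9 kcal/mol. Beside it stands a barrier in electronic energy above the minimum at the reactant end of the path at ωB97X-D/6-311+G(d,p)//B3LYP-D3(BJ)/def2-SVP in the gas phase that comes to 15.4 kcal/mol. Next comes a barrier in electronic energy above the minimum at the reactant end of the path at M06-2X/6-311+G(d,p)//B3LYP-D3(BJ)/def2-SVP in the gas phase that comes to 16.8 kcal/mol. The calculation then has a barrier in electronic energy above the minimum at the reactant end of the path at PBE0-D3(BJ)/def2-TZVP//B3LYP-D3(BJ)/def2-SVP in the gas phase that comes to 14.9 kcal/mol. The list closes with a barrier in electronic energy above the minimum at the reactant end of the path at ωB97M-V/def2-TZVP//B3LYP-D3(BJ)/def2-SVP in the gas phase that comes to 15.1 kcal/mol.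

B: Now the reaction energies, in the same order.

A: The step opens with a reaction energy of -11.2 kcal/mol in electronic energy between the minima at the two ends of the path at B3LYP-D3(BJ)/def2-SVP in the gas phase. The first single point returns a reaction energy of -16.6 kcal/mol in electronic energy between the minima at the two ends of the path at ωB97X-D/def2-SVP//B3LYP-D3(BJ)/def2-SVP in the gas phase. Beside it stands a reaction energy of -16.4 kcal/mol in electronic energy between the minima at the two ends of the path at ωB97X-D/6-311+G(d,p)//B3LYP-D3(BJ)/def2-SVP in the gas phase. Next comes a reaction energy of -15.6 kcal/mol in electronic energy between the minima at the two ends of the path at M06-2X/6-311+G(d,p)//B3LYP-D3(BJ)/def2-SVP in the gas phase. The calculation then has a reaction energy of -16.0 kcal/mol in electronic energy between the minima at the two ends of the path at PBE0-D3(BJ)/def2-TZVP//B3LYP-D3(BJ)/def2-SVP in the gas phase. The list closes with a reaction energy of -17.5 kcal/mol in electronic energy between the minima at the two ends of the path at ωB97M-V/def2-TZVP//B3LYP-D3(BJ)/def2-SVP in the gas phase.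

B: Back to the barrier. Which way does each level lie from the level of the geometry, and by how much?

A: Set against B3LYP-D3(BJ)/def2-SVP, ωB97X-D/def2-SVP//B3LYP-D3(BJ)/def2-SVP raises the barrier, counted from the minimum at the reactant end of the path, by 1.6 kcal/mol, both in electronic energy in the gas phase. For the level that shares its name, set against B3LYP-D3(BJ)/def2-SVP, ωB97X-D/6-311+G(d,p)//B3LYP-D3(BJ)/def2-SVP raises the barrier, counted from the minimum at the reactant end of the path, by 1.1 kcal/mol, both in electronic energy in the gas phase.

B: And the next one in the order?

A: Here, set against B3LYP-D3(BJ)/def2-SVP, M06-2X/6-311+G(d,p)//B3LYP-D3(BJ)/def2-SVP raises the barrier, counted from the minimum at the reactant end of the path, by 2.5 kcal/mol, both in electronic energy in the gas phase.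

B: That leaves two levels.

A: For the first of them, set against B3LYP-D3(BJ)/def2-SVP, PBE0-D3(BJ)/def2-TZVP//B3LYP-D3(BJ)/def2-SVP moves the barrier, counted from the minimum at the reactant end of the path, by 0.6 kcal/mol, which counts as about the same, both in electronic energy in the gas phase. For the other, set against B3LYP-D3(BJ)/def2-SVP, ωB97M-V/def2-TZVP//B3LYP-D3(BJ)/def2-SVP moves the barrier, counted from the minimum at the reactant end of the path, by 0.8 kcal/mol, which counts as about the same, both in electronic energy in the gas phase.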